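As drawn in `C=C[C:3]#[N+:8][O-:9].CN(c1ccccc1)[C:7]#[N:1]>>C=C[c:3]1[n:8][o:9][c:7](N(C)c2ccccc2)[n:1]1`, a vinyl group sits on C3, and a nitrogen bearing a methyl and a phenyl group sits on C7. The step drawn here, read from left to right, is a 1,3-dipolar cycloaddition of a nitrile oxide to a cyano group.

The nitrile oxide `C=C[C:3]#[N+:8][O-:9]` is built around a chain of three atoms, C3, N8 and O9. C3 and N8 share a triple bond, N8 carries a formal positive charge and O9 a formal negative charge. O9 has N8 as its one bonded partner, and the vinyl carbon is the one neighbour of C3 outside the chain. The partner `CN([C:7]#[N:1])c1ccccc1` holds the cyano group, in which C7 and N1 share a triple bond. N1 is a terminal atom with C7 as its one bonded partner, and the amino nitrogen is the other neighbour of C7. Neither C3 nor C7 carries a hydrogen. Two bonds form, each joining an end of the chain to an end of the cyano group: C3-N1 links the carbon of the nitrile oxide to the cyano nitrogen, and O9-C7 links the oxygen to the cyano carbon. The product `C=C[c:3]1[n:8][o:9][c:7](N(C)c2ccccc2)[n:1]1` is an oxadiazole, a five-membered ring with its atoms in the order C3, N8, O9, C7, N1. C3-N8 and N1-C7, triple bonds in the reactants, are ring bonds in this product. The formal charges on N8 and O9 are absent from it.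

Every structure stays as optimised in the gas phase; a solvent model changes the energy alone; one level serves throughout, B3LYP-D3(BJ)/def2-SVP, and the energies are electronic; a barrier is counted from the separated molecules. For this step the calculation gives a barrier of 7.4 kcal/mol in the gas phase and of 10.2 kcal/mol in a conductor-like polarizable continuum model of toluene, a shift of +2.8 kcal/mol with the change of medium. Taking the 66 counted steps of the class together, eight of ten shifts lie from +1.4 kcal/mol to +2.7 kcal/mol, around a median of +2.0 kcal/mol; this step is one of the counted; it lies above that span. With a further step of the class in view, to get the barrier in the conductor-like model of toluene, add 2.0 kcal/mol to the one in the gas phase, plus or minus 0.7 kcal/mol (so far does the span reach from its median); the margin tells how well the one medium's barrier can stand in for the other's, nothing on the continuum model's accuracy. This step's barrier by the rule is 7.4 kcal/mol plus 2.0 kcal/mol, which is 9.4 kcal/mol; in the conductor-like model of toluene the calculation finds 10.2 kcal/mol, a distance of 0.8 kcal/mol, outside the margin; without the 2.0 kcal/mol of the rule the gap is 2.8 kcal/mol.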